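What could the forecaster see? It saw the structures, the bonds that change, the level and the medium. It saw no number from the calculation. I start where it started, and I write the step down: `[Cl:4][C:9][Cl:5].COc1ccc(C(C)(C)[C:2]#[CH:1])cc1>>COc1ccc(C(C)(C)[C:2]2=[CH:1][C@@:9]2([Cl:4])[Cl:5])cc1`. As drawn, from left to right, this step is an addition of a singlet carbene to an alkyne (a cyclopropene forms). Partner A is `[Cl:4][C:9][Cl:5]`, which bears Cl4, Cl5 and C9, and partner B is `[CH:1]#[C:2]C(C)(C)c1ccc(OC)cc1`, which bears C1 and C2.

I read the drawing. C9 bears Cl4 and Cl5. C1 carries one hydrogen. C2 carries a quaternary carbon with two methyl groups and a para-methoxyphenyl ring. Two bonds form, C9-C1 and C9-C2. The product holds a three-membered ring.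

Now the forecaster's reasoning. The forecaster pictured C9 as a strong electrophile. The forecaster pictured its empty orbital reaching toward the filled pi cloud of the alkyne. The forecaster assumed that the addition would release energy. The forecaster concluded that the transition state would be early. C1 and C2 would differ, the forecaster reasoned. C9 should lean toward C1, the carbon with only a hydrogen. Partial positive charge should settle on C2, next to the tertiary alkyl group. C9-C1 should therefore be clearly shorter than C9-C2. The forecaster judged an alkyne to be a poorer carbene acceptor than an alkene. It expected a barrier above that of a simple alkene addition. The lost freedom of motion should add to the free energy. The electron-releasing substituent should help only mildly.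

I turn to the calculation. Barriers are counted from the separated molecules; unless something else is named they are given in free energy (harmonic, 1 atm), in the gas phase, at B3LYP-D3(BJ)/def2-TZVP//B3LYP-D3(BJ)/def2-SVP. I take the balance of the whole step. The calculation reports a reaction energy of -49.6 kcal/mol in free energy (harmonic, 1 atm) between the separate, relaxed molecules of the two sides at B3LYP-D3(BJ)/def2-TZVP//B3LYP-D3(BJ)/def2-SVP in the gas phase. The path runs in one stage. Now the climb. I commit to the computed value, a barrier in free energy (harmonic, 1 atm) above the separated molecules at B3LYP-D3(BJ)/def2-TZVP//B3LYP-D3(BJ)/def2-SVP in the gas phase that comes to 11.7 kcal/mol. The blind forecast of 16.0 kcal/mol for the barrier in free energy (harmonic, 1 atm) above the separated molecules at B3LYP-D3(BJ)/def2-TZVP//B3LYP-D3(BJ)/def2-SVP in the gas phase lies 4.3 kcal/mol over the calculated value.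

Next I go to the geometry of the saddle point. The optimised structure has a C9-C1 distance of 2.61 Å at the transition state. The forecast of 2.25 Å for C9-C1 is 0.36 Å shorter than the calculated value. The other forming bond shows a C9-C2 distance of 2.18 Å. The forecast of 2.55 Å for C9-C2 is 0.37 Å longer than the calculated value. C9-C2 at the transition state, 2.18 Å, is shorter than C9-C1, 2.61 Å. In the finished ring I find a C9-C1 distance of 1.46 Å at the product end of the path and a C9-C2 distance of 1.46 Å.

What does the motion across the saddle point look like? It has a single imaginary frequency of 217i cm-1. Of the stretching of the two forming bonds in the imaginary mode, C9-C2 makes up 77%.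

I need the electrons now. For what follows, the charges are IAO charges and the bond orders are of Wiberg's kind, in the IAO basis, at B3LYP-D3(BJ)/def2-SVP. The new bonds stand at C9-C1 with a bond order of 0.25 at the transition state and C9-C2 with a bond order of 0.26. The triple bond of partner B shows C1-C2 with a bond order of 2.59. I move to the frontier orbitals. The gap from the HOMO of partner B to the LUMO of partner A at B3LYP-D3(BJ)/def2-SVP, 2.6 eV, is smaller than the gap from the HOMO of partner A to the LUMO of partner B at B3LYP-D3(BJ)/def2-SVP, 6.8 eV. Partner B has given up 0.14 e of charge at the transition state.

How far along the path is the saddle point? The step has a synchronicity of 0.95 at the transition state. On average the two forming bonds stand at 24% of their change in bond order at the transition state. The blind forecast that the transition state would be early holds: the transition state is early.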